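How high is the barrier for this sugar ring to fold out of its starting shape? Let us read the drawing before we answer that.

`[C@@H]1([O:10][C@@H:3]2[C@H:4]([OH:9])[C@H:8]([CH2:6]O)[O:2][C@H:7]([OH:1])[C@H:12]2[O:5][C@H]2[C@H](O)[C@@H](O)[C@H]([C@H](O2)C)O)[C@H]([C@@H]([C@H](O)[C@H](CO)O1)O)O`

Behind the energies and coordinates stands OrbMol v2, a neural network potential. Look at the central ring, C12-C7-O2-C8-C4-C3, whose single ring oxygen is O2. The motion is a tetrahydropyran ring leaving its chair. Start and end are drawn alike, with every bond kept, and all that we follow is the fold of this ring.

Now walk around it. C12 carries O5, the bridge to an outer ring bearing a methyl group. Its neighbour C3 carries O10, the bridge to another outer ring, this one bearing a hydroxymethyl group. Both outer rings are therefore hung on adjacent carbons of the central ring. C4 holds the hydroxyl oxygen O9 with its hydrogen H9, and C8, bonded to O2, holds the hydroxymethyl carbon C6. C7 is bonded to O2 as well and holds the hydroxyl oxygen O1, giving that carbon a pair of oxygens. C4 and C7 face each other across the ring.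

The drawing gives connections, and it leaves the directions open. Which of these groups are axial and which equatorial at the start? O5 on C12 is equatorial, O1 on C7 is equatorial, C6 on C8 is equatorial, O9 on C4 is axial and O10 on C3 is equatorial in the starting chair. The path starts from this chair, which need not be the lower one.

Where does the fold carry the ring, and how deep is its pucker along the way? The ring starts as a chair and ends as a twist-boat. The ring's puckering amplitude goes from 0.59 Å in the chair to 0.57 Å at the saddle and to 0.71 Å in the twist-boat. The step stops before the opposite chair, which was left out.

Does H9, on its hydroxyl at C4, reach O1 across the ring as the fold proceeds? The distance H9···O1 is 3.7 Å in the chair, 2.4 Å at the saddle and 2.0 Å in the twist-boat. The potential was trained to match ωB97M-V in def2-TZVPD.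

Now back to your question, with the shapes in hand. Gas-phase electronic energy is meant, measured from the first minimum. The ring crosses a 6.7 kcal/mol barrier. The path was traced from a single starting conformer. The second minimum sits 3.5 kcal/mol above the first. From there the ring faces a barrier of 3.2 kcal/mol for the way back.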